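`F[CH:6](F)[N+:1]#[C-:3]`

Two bonds have to change here, C6-C3 to be made and C6-N1 to be broken, in `F[CH:6](F)[N+:1]#[C-:3]>>F[CH:6](F)[C:3]#[N:1]`. That is the whole job of the step: no reagent comes in, nothing leaves, and the atoms on the left are the atoms on the right.

On the left stands an isocyanide, `[C-:3]#[N+:1][CH:6](F)F`. N1 carries the difluoromethyl carbon C6 and is tied by a triple bond to C3, the end atom of the chain. As drawn, N1 has a formal plus charge and C3 a formal minus charge, so the starting material is written with two opposite charges on neighbouring atoms.

On the right stands the nitrile, `[N:1]#[C:3][CH:6](F)F`. Now C6 is attached to C3, and N1 is the end atom of the chain. Neither atom carries a formal charge in this drawing.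

Both drawings show a triple bond between C3 and N1. What differs between them is the atom that holds C6. C6 keeps its two fluorines and its hydrogen from start to finish, and no bond to any of them is made or broken.

To someone who makes molecules for a living, this looks like a swap of ends on a very small unit. The difluoromethyl group sits on N1 at the start and on C3 at the finish, and these two atoms are direct neighbours. There is one molecule to think about, with no partner and no added reagent, and the drawn change comes down to one carbon changing its point of attachment. The practical question is what that shift costs. How high is the barrier between the isocyanide and the nitrile?

Energies are electronic, at B3LYP-D3(BJ)/def2-SVP; the barrier is counted from the minimum at the reactant end of the path; each number in a solvent rests on single points at the gas-phase geometries and is set against the gas phase; 0.5 kcal/mol or less counts as about the same. The shift of C6 from N1 to C3 has a barrier of 49.2 kcal/mol in the gas phase in the calculation. Acetonitrile raises the barrier by 0.1 kcal/mol in the conductor-like model and lowers it by 0.6 kcal/mol in SMD: the first counts as about the same as in the gas phase. Toluene raises the barrier by 0.1 kcal/mol in the conductor-like model and lowers it by 0.4 kcal/mol in SMD: both count as about the same as in the gas phase. Acetonitrile and toluene leave the barrier about where the other does, 0.0 kcal/mol apart, both in the conductor-like model. By charge is meant the IAO charge. The labelled atoms are C6, the carbon bearing the fluorines, and N1 and C3, the two atoms of the triple bond; at them C6-C3 forms and C6-N1 breaks, while C3-N1 is drawn as a triple bond on both sides. At the transition state the labelled atoms bear 0.11 e more charge, signs aside, than at the reactant end of the path. Of every 100 steps computed alike whose labelled atoms bear over 0.10 e more charge, signs aside, at the transition state, acetonitrile in the conductor-like model lowers the barrier in 64, leaves it about the same in 20 and raises it in 16: this step is one of the 20 with about the same barrier; in SMD acetonitrile lowers this step's barrier.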